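In the reaction `C[Si:2](C)(C)[CH2:1][C:3](C1CC1)=[O:8]>>C[Si:2](C)(C)[O:8][C:3](C1CC1)=[CH2:1]`, Si2-O8 forms. Si2-C1 breaks. The step drawn here, read from left to right, is a 1,3-shift of a silyl group from carbon to oxygen.

The reactant, `C[Si:2](C)(C)[CH2:1][C:3](=[O:8])C1CC1`, is a ketone. Its carbonyl carbon C3 is double-bonded to O8 and carries two carbon substituents: the methylene carbon C1 and a cyclopropyl group. C1 bears two hydrogens and links C3 to Si2. Si2 carries three methyl groups, and C1 completes its four neighbours. O8 has a single neighbour in the reactant, C3. Read along the chain, Si2, C1, C3 and O8 are four atoms in a row, with the silicon at one end and the oxygen at the other. The ends of this chain are the two atoms joined by the new bond.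

Two further bonds change between the drawn structures. C1-C3 rises to a double bond. C3-O8 drops to a single bond. The three methyl groups remain on Si2 on both sides of the arrow, and the two hydrogens remain on C1. The cyclopropyl group likewise remains on C3. The ring of that group has three carbon atoms, and none of its bonds is among those that change.

The product, `[CH2:1]=[C:3]([O:8][Si:2](C)(C)C)C1CC1`, is a silyl enol ether. New in it are the Si2-O8 bond and the C1-C3 double bond: O8 now bears Si2 and C3, and C1 is a terminal methylene carbon with silicon gone from it.

Both barriers are electronic energies in the gas phase, counted from the reactant at its lowest located minimum, on geometries from B3LYP-D3(BJ)/def2-SVP. This step's barrier is 34.1 kcal/mol at B3LYP-D3(BJ)/def2-SVP and 32.9 kcal/mol at B3LYP-D3(BJ)/def2-TZVP: it moves by -1.2 kcal/mol. The class's own record, 83 steps computed alike: a median move of -1.6 kcal/mol, eight of ten from -2.1 kcal/mol to -1.2 kcal/mol: this step lies at the upper edge of that span. For a next step of this class computed alike: add the class's median to the barrier at B3LYP-D3(BJ)/def2-SVP and allow for 0.5 kcal/mol: in eight of ten or more of these steps the sum lay that near the barrier at B3LYP-D3(BJ)/def2-TZVP. This step's own sum, 32.5 kcal/mol, misses its barrier at B3LYP-D3(BJ)/def2-TZVP by 0.4 kcal/mol: within the allowance; with nothing added the two barriers lie 1.2 kcal/mol apart; this step is itself among the 83 steps counted.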